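`C1C[C:2](=[CH2:5])[C:6]1=[CH2:9].COC(=O)[CH:1]=[CH2:7]`

Six atoms make up the ring in which everything happens: C5, C2, C6 and C9 from one partner, C7 and C1 from the other. The first partner is `C1C[C:2](=[CH2:5])[C:6]1=[CH2:9]`, a four-membered ring that carries two methylene groups, C5 and C9, on its neighbouring ring carbons C2 and C6. The second is `COC(=O)[CH:1]=[CH2:7]`, in which C1 bears the ester group and C7 is the free methylene end. Reading the structures forward, C9-C7 forms and C5-C1 forms. C9-C6, C2-C5 and C7-C1 each drop to a single bond, and C6-C2 rises to a double bond. The result is `COC(=O)[C@@H]1CCC2=C(CC2)C1`, a new six-membered ring joined to the old four-membered one along the new double bond. The saddle point has the endo shape, with the ester carbonyl group s-cis to the C7-C1 double bond.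

How high is the climb to that saddle point? And what does a single number for it mean, when one and the same geometry can be quoted in several kinds of energy? A convention comes before any number: the level is ωB97M-V/def2-TZVP//B3LYP-D3(BJ)/def2-SVP in the gas phase and the energies are given in electronic energy, unless something else is named; a barrier is counted from the separated molecules.

On that footing the calculation finds a 15.9 kcal/mol barrier in electronic energy above the separated molecules at ωB97M-V/def2-TZVP//B3LYP-D3(BJ)/def2-SVP in the gas phase. This is the bare starting value, and the corrections are laid on it one at a time.

Zero-point energy is the vibrational energy that a molecule keeps even at absolute zero, where its atoms still cannot stand still. With this term included, the same saddle point stands at a 17.9 kcal/mol barrier in electronic energy with zero-point energy above the separated molecules at ωB97M-V/def2-TZVP//B3LYP-D3(BJ)/def2-SVP in the gas phase. The thermal terms come next, and the computed result is a 17.0 kcal/mol barrier in enthalpy above the separated molecules at ωB97M-V/def2-TZVP//B3LYP-D3(BJ)/def2-SVP in the gas phase.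

What happens on the way to free energy, the quantity a rate depends on? Here going from electronic energy to free energy (harmonic, 1 atm) at B3LYP-D3(BJ)/def2-SVP in the gas phase raises the barrier, counted from the separated molecules, by 15.4 kcal/mol. Quoted as a barrier, that is a 31.3 kcal/mol barrier in free energy (harmonic, 1 atm) above the separated molecules at ωB97M-V/def2-TZVP//B3LYP-D3(BJ)/def2-SVP in the gas phase.

Does the handling of the softest vibrations matter? Treated in the other way, they leave a 31.5 kcal/mol barrier in free energy (low modes after Grimme, 1 atm) above the separated molecules at ωB97M-V/def2-TZVP//B3LYP-D3(BJ)/def2-SVP in the gas phase.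

The last choice is the standard state. Keeping the second treatment of the soft vibrations, the saddle point comes out as a 29.6 kcal/mol barrier in free energy (low modes after Grimme, 1 M) above the separated molecules at ωB97M-V/def2-TZVP//B3LYP-D3(BJ)/def2-SVP in the gas phase. With the plain harmonic treatment, the answer is a 29.4 kcal/mol barrier in free energy (harmonic, 1 M) above the separated molecules at ωB97M-V/def2-TZVP//B3LYP-D3(BJ)/def2-SVP in the gas phase.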